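`N#CC[N:6]=[N+:1]=[N-:9].c1cc(C[C:4]#[CH:2])co1`

Five atoms, N6, N1, N9, C2 and C4, make up the ring in which the bonds change in `N#CC[N:6]=[N+:1]=[N-:9].c1cc(C[C:4]#[CH:2])co1>>N#CC[n:6]1[n:1][n:9][cH:2][c:4]1Cc1ccoc1`. The step drawn here, read from left to right, is a 1,3-dipolar cycloaddition of an azide to an alkyne. Partner A is `N#CC[N:6]=[N+:1]=[N-:9]`, which bears N1, N6 and N9, and partner B is `[CH:2]#[C:4]Cc1ccoc1`, which bears C2 and C4.

In partner A the three nitrogens form a chain. N6 stands at one end of it, and a methylene group lies between N6 and the cyano group; N1 stands in the middle with a formal positive charge, and N9 at the free end with a formal negative charge. In partner B, C2 is the terminal carbon of the triple bond and carries a hydrogen, while C4 carries a methylene group that links it to a furan ring. The drawing demands two new bonds, N6-C4 and N9-C2, and these close the ring. N6-N1, N1-N9 and C4-C2 remain as bonds of that ring.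

Several matters stay open from the drawing alone. How long are the two new contacts at the saddle point? What has become of the three bonds that remain? Where between the two ends of the path does the saddle point lie? How high is the barrier, and what does it cost to bend each partner into shape?

The optimised structure has 2.27 Å for N6-C4 and 2.10 Å for N9-C2 at the transition state. The closed ring then has N6-C4 measuring 1.37 Å at the product end of the path and N9-C2 measuring 1.36 Å. For the extent of bonding, the bond orders are of Wiberg's kind, in the IAO basis, at B3LYP-D3(BJ)/def2-SVP. At the saddle point the two new bonds have a bond order of 0.24 for N6-C4 at the transition state and a bond order of 0.33 for N9-C2. In terms of progress, N6-C4 has covered 19% of the way to its product bond order, and N9-C2 has covered 25% of the way to its product bond order. The three remaining ring bonds stand at a bond order of 1.44 for N6-N1, a bond order of 2.10 for N1-N9 and a bond order of 2.53 for C4-C2. The two forming bonds have made 22% of their change in bond order on average, and the saddle point is early. The path runs in one stage.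

Which pairing of frontier orbitals has the narrower gap between the partners? The gap from the HOMO of partner B to the LUMO of partner A at B3LYP-D3(BJ)/def2-SVP, 4.8 eV, is smaller than the gap from the HOMO of partner A to the LUMO of partner B at B3LYP-D3(BJ)/def2-SVP, 8.0 eV.

Now the height of the climb. Unless the sentence names something else, read every energy as free energy (harmonic, 1 M) at ωB97M-V/def2-TZVP on geometries from B3LYP-D3(BJ)/def2-SVP in the gas phase and every barrier as measured from the complex of the two partners. The calculation finds a 25.3 kcal/mol barrier at ωB97M-V/def2-TZVP//B3LYP-D3(BJ)/def2-SVP in the gas phase, in free energy (harmonic, 1 M), above the complex of the two partners. What does the bending of each partner cost, and what does their contact return? The 18.8 kcal/mol of electronic energy to distort partner A, the 7.7 kcal/mol of electronic energy to distort partner B and the electronic interaction energy of -16.8 kcal/mol between them add up to the barrier of 9.7 kcal/mol in electronic energy above the separated molecules at B3LYP-D3(BJ)/def2-SVP in the gas phase. Where does the step end? The path closes with a -60.9 kcal/mol reaction energy at ωB97M-V/def2-TZVP//B3LYP-D3(BJ)/def2-SVP in the gas phase, in free energy (harmonic, 1 M), between the minima at the two ends of the path.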